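`CC(C)(C)[C@H:9]([O:7][CH:8]=[CH2:6])[CH:2]=[CH2:3]`

Two bonds define this step: C6-C3 forms and O7-C9 breaks. In the reactant `CC(C)(C)[C@H:9]([O:7][CH:8]=[CH2:6])[CH:2]=[CH2:3]` the oxygen O7 links the vinyl unit C8, C6 to the carbon C9, which carries the tert-butyl group and the second vinyl unit C2, C3. The two methylene ends C6 and C3 are therefore the termini of a chain of six atoms. Around that chain the drawn bonds shift by one position. C8-O7 rises to a double bond, and C9-C2 rises to a double bond. C6-C8 drops to a single bond, and C2-C3 drops to a single bond. The product `CC(C)(C)/[CH:9]=[CH:2]\[CH2:3][CH2:6][CH:8]=[O:7]` is an open-chain aldehyde with an internal alkene between C9 and C2.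

At the saddle point the reacting atoms form a ring of six atoms, in the boat shape. This saddle point and the minima on both sides were optimised at B3LYP-D3(BJ)/def2-SVP in the gas phase; each other level enters as a single-point energy on those structures. How high is the barrier for this rearrangement, and by how much does the number differ when the level is changed? What does a change of basis set alone do, and what does a change of both functional and basis set do?

A convention comes ahead of the energies: unless something else is named, an energy here is an electronic energy at B3LYP-D3(BJ)/def2-SVP in the gas phase, and a barrier is counted from the reactant at its lowest located minimum.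

The shifts are taken up one level at a time, beginning with the level that keeps the same functional. Set against B3LYP-D3(BJ)/def2-SVP, B3LYP-D3(BJ)/6-31G(d)//B3LYP-D3(BJ)/def2-SVP lowers the barrier, counted from the reactant at its lowest located minimum, by 1.3 kcal/mol, both in electronic energy in the gas phase. The remaining level differs in functional and in basis set. Set against B3LYP-D3(BJ)/def2-SVP, ωB97X-D/6-311+G(d,p)//B3LYP-D3(BJ)/def2-SVP raises the barrier, counted from the reactant at its lowest located minimum, by 5.7 kcal/mol, both in electronic energy in the gas phase.

The barriers themselves are given in the same order of levels: with the saddle point and the minima on both sides kept as optimised at B3LYP-D3(BJ)/def2-SVP, the barrier in electronic energy above the reactant at its lowest located minimum in the gas phase comes to 33.7 kcal/mol at B3LYP-D3(BJ)/def2-SVP, 32.5 kcal/mol at B3LYP-D3(BJ)/6-31G(d) and 39.5 kcal/mol at ωB97X-D/6-311+G(d,p).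

The reaction energies form a separate matter. For the geometry's own level the calculation finds a reaction energy in electronic energy between the separate, relaxed molecules of the two sides at B3LYP-D3(BJ)/def2-SVP in the gas phase that comes to -14.1 kcal/mol. The second level yields a reaction energy in electronic energy between the separate, relaxed molecules of the two sides at B3LYP-D3(BJ)/6-31G(d)//B3LYP-D3(BJ)/def2-SVP in the gas phase that comes to -14.5 kcal/mol. For the third level the computed result is a reaction energy in electronic energy between the separate, relaxed molecules of the two sides at ωB97X-D/6-311+G(d,p)//B3LYP-D3(BJ)/def2-SVP in the gas phase that comes to -15.3 kcal/mol.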